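Question: for the step `C=[C:6]([O:9]C)/[C:7](N)=[CH:2]\C>>C=[C:6]=[C:7](N)[CH:2](C)[O:9]C`, how high is the barrier, how long are the two carbon-oxygen contacts at the saddle point, and where along the path does the transition state lie?

The forecaster pictured a shift of the methoxy group along the carbon chain. As drawn, O9 is bonded to C6 in the reactant `C=[C:6]([O:9]C)/[C:7](N)=[CH:2]\C` and to C2 in the product `C=[C:6]=[C:7](N)[CH:2](C)[O:9]C`. C2-O9 forms and C6-O9 breaks. C7, the carbon that bears the amino group, stands between C6 and C2. In the product C6 is the middle carbon of an allene and C2 is a saturated carbon with the methoxy group on it.

The forecaster reasoned that the oxygen would have to bridge C6 and C2 across C7 in a ring of four atoms. It thought that such a shift would be unfavourable as a purely covalent event, so it expected charge separation. The forecaster pictured the methoxy group leaving with alkoxide character, and it pictured the three carbons carrying allyl-cation character. In the forecaster's view the nitrogen lone pair on C7 would spread the positive charge, but this is mistaken: an allyl cation carries its charge on the end carbons, and C7 is the middle one. The forecaster argued that this supposed help should bring the barrier below that of an unassisted shift. The forecaster judged the oxygen a poor leaving group, and it thought that the absence of a solvent would keep the climb from becoming easy. It expected the loss of conjugation on the way to the allene to add to the barrier. Both carbon-oxygen contacts should be stretched, the forecaster reasoned, and the breaking one should be the longer of the two. The forecaster argued that the forming bond would need to be developed to pay for the lost conjugation. The transition state was expected to be central.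

Now the calculation, beginning with geometry. In the optimised structures the path has a single stage, and the reacting atoms form a ring of four atoms at the saddle point. The forming bond comes out as C2-O9 at 1.76 Å at the transition state, against C2-O9 at 1.41 Å at the product end of the path. The blind forecast of 2.05 Å for C2-O9 at the transition state is 0.29 Å longer than the calculated value. The breaking bond starts as C6-O9 at 1.35 Å at the reactant end of the path, and the saddle point has C6-O9 at 1.66 Å at the transition state. For this second contact, the forecast of 2.15 Å for C6-O9 is 0.49 Å longer than the calculated value. The guess that the breaking contact would be the longer of the two does not hold: it is the shorter.

The next question is how far the bonds have changed. A convention is needed here: by bond order is meant the Wiberg bond order in the IAO basis, by charge the IAO charge, at B3LYP-D3(BJ)/def2-SVP. The saddle point shows a bond order of 0.58 for C2-O9 at the transition state and a bond order of 0.61 for C6-O9. Along the carbon chain it shows a bond order of 1.13 for C7-C2 and a bond order of 1.45 for C6-C7. In the calculation the two forming and breaking bonds have made 52% of their change in bond order on average, with a synchronicity of 0.84 at the transition state. As to the place of the saddle point on the path, the blind forecast that the transition state would be central holds: the transition state is central.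

The energies remain. Their convention is this: unless something else is named, an energy here is an electronic energy at ωB97M-V/def2-TZVP on geometries from B3LYP-D3(BJ)/def2-SVP in the gas phase, and a barrier is counted from the minimum at the reactant end of the path. The computed thermochemistry of the step is an 18.8 kcal/mol reaction energy in electronic energy between the minima at the two ends of the path at ωB97M-V/def2-TZVP//B3LYP-D3(BJ)/def2-SVP in the gas phase. Two other functionals are available for the climb: one yields a barrier of 79.0 kcal/mol in electronic energy above the minimum at the reactant end of the path at B3LYP-D3(BJ)/def2-SVP in the gas phase. The other yields a barrier of 82.2 kcal/mol in electronic energy above the minimum at the reactant end of the path at M06-2X/def2-TZVP//B3LYP-D3(BJ)/def2-SVP in the gas phase. The reference calculation arrives at a barrier of 79.3 kcal/mol in electronic energy above the minimum at the reactant end of the path at ωB97M-V/def2-TZVP//B3LYP-D3(BJ)/def2-SVP in the gas phase. On the height of the climb, the blind forecast of 38.0 kcal/mol for the barrier in electronic energy above the minimum at the reactant end of the path at ωB97M-V/def2-TZVP//B3LYP-D3(BJ)/def2-SVP in the gas phase lies 41.3 kcal/mol under the calculated value.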